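What can one tell about this step from its structures alone, and how close does such a forecast come to the calculation?

Let us begin with what the forecaster could see, and what it could not. It had the structures and the bonds that change, and it had no number from the calculation. The step as drawn is `c1(cn(c2cn[c:1]([Cl:2])cc21)CCN(C)C)S(=O)(c1ccccc1)=O.C[S-:4]>>S(=O)(=O)(c1ccccc1)c1cn(CCN(C)C)c2c1c[c:1]([S:4]C)nc2.[Cl-:2]`. In the substrate C1 carries Cl2, and in the product C1 carries S4 with its methyl group. C1-S4 forms and C1-Cl2 breaks. As drawn, the step is an attack by an anionic nucleophile at an aromatic carbon that bears a halogen.

The forecaster reasoned that the ring nitrogen beside C1 would be the main help, since it could take up negative charge as the sulfur adds. It thought that the pyrrole nitrogen would work against the attack by donating its lone pair. It judged that the phenylsulfonyl group would act mainly through induction and polarisation and would help less. The forecaster expected no deep addition intermediate with only one such ring nitrogen. It assumed that the attraction between anion and substrate in the gas phase would do nothing to reduce the barrier. The forecaster argued that the disturbed ring and the donor nitrogen should fix the height of that barrier. It pictured a single concerted or nearly concerted step with the ring carbon close to tetrahedral. It expected sulfur to be substantially bonded and chloride to be only partly released. That picture should give a C1-S4 distance somewhat above its final value and a stretched C1-Cl2 bond.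

Now to the calculation. The source of coordinates and energies is OrbMol v2, which is a neural network potential. One convention goes with it: the scale is gas-phase free energy (low modes treated after Grimme, at 298 K and 1 atm), from the complex of both partners.

The calculation gives a 24.9 kcal/mol barrier for this step. The blind guess of 20.0 kcal/mol for the barrier lies 4.9 kcal/mol under the calculated value. Across the whole step, the computed balance is a reaction energy that comes to -18.8 kcal/mol between the minima at either end, where the products lie together as one complex. A single conformer and arrangement of the partners was followed, and a lower one may exist.

Next come the electrons and the bonds. Charges and Wiberg bond orders were taken from GFN2-xTB. Between the partners, the methanethiolate has given up electron density at the transition state, and the substrate has taken up electron density at the saddle point. The two changing bonds show a C1-S4 bond order of 0.48 at the saddle point and a C1-Cl2 bond order of 0.87.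

That leaves the lengths of the two bonds, and the carbon-sulfur bond comes up here. The optimised structures have a C1-S4 distance of 1.77 Å at the product end of the path and C1-S4 measuring 2.23 Å at the saddle. The guess of 2.15 Å for C1-S4 is 0.08 Å shorter than the calculated value. The bond to chlorine shows C1-Cl2 at 1.75 Å at the path's start and C1-Cl2 measuring 1.82 Å at the transition state. The forecast of 2.07 Å for C1-Cl2 is 0.25 Å longer than the calculated value. The potential aims to copy ωB97M-V in def2-TZVPD. The energy of the saddle point was lowered by three tenths of a kcal/mol, to match DFT on similar steps.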